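`C=[c:9]1o[cH:7][cH:5][c:8]1=C`

Two bonds carry the skeletal change in this rearrangement: C9-C7 forms and C9-C8 breaks. The reactant `C=[c:9]1o[cH:7][cH:5][c:8]1=C` is a five-membered ring holding one oxygen atom, with an exocyclic methylene group on C9 and another on C8. In it C9 is joined to the oxygen atom and to C8, while C7, the other neighbour of the oxygen atom, is joined to C5. Once C9 is bonded to C7, these two carbon atoms and the oxygen atom make up a three-membered ring, and C9 keeps its methylene group. The atoms C5 and C8 are then outside that ring, as a chain attached at C7; in the product `C=[C:9]1O[CH:7]1[CH:5]=[C:8]=C` C8 is drawn with a double bond on either side. At the saddle point the reacting atoms C9, C7, C5 and C8 form a ring of four atoms. The saddle point and the minima on both sides of it were optimised at B3LYP-D3(BJ)/def2-SVP in the gas phase, and the other levels considered are single points on those geometries.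

How high is the barrier for such a reorganisation, and how does the number move when the level is changed? On conventions, what follows is electronic energy at B3LYP-D3(BJ)/def2-SVP in the gas phase wherever nothing else is named, with each barrier counted from the minimum at the reactant end of the path.

The shifts come before the absolute values. For the one change of level, in electronic energy in the gas phase, the change from B3LYP-D3(BJ)/def2-SVP to M06-2X/def2-TZVP//B3LYP-D3(BJ)/def2-SVP lowers the barrier, counted from the minimum at the reactant end of the path, by 2.4 kcal/mol. For the other, in electronic energy in the gas phase, the change from B3LYP-D3(BJ)/def2-SVP to ωB97M-V/def2-TZVP//B3LYP-D3(BJ)/def2-SVP moves the barrier, counted from the minimum at the reactant end of the path, by 1.0 kcal/mol, which counts as about the same.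

As for the absolute values in the same order of levels, the calculation gives that the barrier in electronic energy above the minimum at the reactant end of the path in the gas phase, always with the saddle point and the minima on both sides as optimised at B3LYP-D3(BJ)/def2-SVP, comes to 101.9 kcal/mol at B3LYP-D3(BJ)/def2-SVP, 99.5 kcal/mol at M06-2X/def2-TZVP and 100.9 kcal/mol at ωB97M-V/def2-TZVP.

There remains the energy difference between the two minima. At the geometry's own level the calculation gives a reaction energy of 52.7 kcal/mol in electronic energy between the minima at the two ends of the path at B3LYP-D3(BJ)/def2-SVP in the gas phase. The next level gives a reaction energy of 47.9 kcal/mol in electronic energy between the minima at the two ends of the path at M06-2X/def2-TZVP//B3LYP-D3(BJ)/def2-SVP in the gas phase. The third level gives a reaction energy of 48.5 kcal/mol in electronic energy between the minima at the two ends of the path at ωB97M-V/def2-TZVP//B3LYP-D3(BJ)/def2-SVP in the gas phase.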